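`Cl[C:9]([CH:6]=[CH2:7])=[CH2:3].C[C:4]([N+](=O)[O-])=[CH2:5]`

The ring of six atoms in which the bonds change runs C3, C9, C6, C7, C4, C5 and back to C3. Four of these atoms come from the diene `C=CC(=C)Cl`, labelled `Cl[C:9]([CH:6]=[CH2:7])=[CH2:3]`. It is an open chain of four carbons, C3, C9, C6 and C7, with a methylene end at C3 and another at C7. C9 carries the chlorine atom, and C6 carries one hydrogen. The remaining two atoms come from the alkene `C=C(C)[N+](=O)[O-]`, labelled `C[C:4]([N+](=O)[O-])=[CH2:5]`. Its double bond joins a methylene end, C5, to C4, and C4 bears a methyl group and a nitro group and has no hydrogen.

In the reaction, C7-C4 forms and C3-C5 forms, and these two new carbon-carbon bonds tie the ends of the diene to the two alkene carbons. In the same step, C6-C9 rises to a double bond. C7-C6 drops to a single bond, C9-C3 drops to a single bond, and C4-C5 drops to a single bond. The chlorine atom thus stands on an inner carbon of the diene, next to C3, whose partner is the methylene end C5. The methyl and nitro groups stand on the alkene carbon whose partner is C7.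

The product is `C[C@@]1([N+](=O)[O-])CC=C(Cl)CC1`, labelled `C[C@@:4]1([N+](=O)[O-])[CH2:7][CH:6]=[C:9](Cl)[CH2:3][CH2:5]1`, a cyclohexene with six carbons in its ring. Its one ring double bond joins C6 and C9, and the chlorine atom remains on C9. C3, C5 and C7 are now ring methylene groups. C4 keeps its methyl and nitro groups, is bonded to C5 and C7, and is drawn with one configuration. C4 and C9 stand opposite each other across the ring.

For this reaction's class there is a card, counted over 38 reactions that we computed ourselves; as drawn, each is a Diels-Alder reaction, and each has a path that joins its two ends; all of them are computed here along the path that puts the dienophile's carbonyl, cyano or nitro group exo (away from the diene's inner carbons) and places the carbon that bears it 1,4 to the diene's substituted carbon on the new ring, and pair a 2-substituted open-chain diene with a 1,1-disubstituted alkene. The level is ωB97M-V/def2-TZVP//B3LYP-D3(BJ)/def2-SVP in the gas phase, the energies are electronic, and a barrier counts from the separated molecules. The card's barriers have a median of 16.8 kcal/mol; eight of ten lie between 14.9 kcal/mol and 18.5 kcal/mol. As an estimate for a member left out, the median of the others has a mean absolute error of 1.4 kcal/mol; for 82% of the members it lies within two kcal/mol. This reaction's own estimate, made without it, is 16.6 kcal/mol. The barrier from the calculation itself is 17.3 kcal/mol. That lies inside the span of the card's middle eight tenths. The estimate came out 0.7 kcal/mol too low, a miss smaller than the card's mean error of 1.4 kcal/mol. At the saddle point, for C7-C4 the card's middle eight tenths run from 2.51 Å to 2.79 Å, the card's estimate is 2.62 Å, the calculated length 2.53 Å; for C3-C5 the card's middle eight tenths run from 1.99 Å to 2.09 Å, the card's estimate is 2.03 Å, the calculated length 2.07 Å. As judged by how far its bonds have changed, the saddle point is early.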